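Take the two pairs as drawn: `CC[c:7]1[cH:2][cH:4][cH:3]o1` with `CN=O`, and `Cl[c:7]1[cH:2][cH:4][cH:3]o1` with the same nitroso partner. What do you see? Each furan ring has five atoms, one of them oxygen, and the ring carbon C7 beside that oxygen carries an ethyl group in one member and a chlorine atom in the other. The other carbon beside the oxygen, C3, carries a hydrogen. Where does the nitroso partner attach? Written out for the ethyl member, the change is `CC[c:7]1o[cH:3][cH:4][cH:2]1.C[N:5]=[O:6]>>CC[C@@:7]12O[C@@H:3]([CH:4]=[CH:2]1)[O:6][N:5]2C`. Two bonds form, C7-N5 and C3-O6. You can now place the change exactly: the group sits directly on an atom that gains a bond.

What would you guess from the structures alone? The forecaster pictured the furan ring giving electrons to the nitroso group. It reasoned that the ethyl group would strengthen that donation and would support any positive charge at C7. The forecaster thought chlorine would weaken the donation and would disfavour positive charge at C7. The forecaster concluded that the ethyl member would have the lower barrier, and that the gap would be that of one donor against one weak acceptor on a diene terminus.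

Unless something else is named, an energy here is an electronic energy at ωB97M-V/def2-TZVP on geometries from B3LYP-D3(BJ)/def2-SVP in the gas phase, and a barrier is counted from the separated molecules. On the order of the two members, the blind forecast that the ethyl member would have the lower barrier holds: the barrier in electronic energy above the separated molecules at ωB97M-V/def2-TZVP//B3LYP-D3(BJ)/def2-SVP in the gas phase for the chloro member, 18.0 kcal/mol, is higher than that for the ethyl member, 16.7 kcal/mol. The blind forecast of 2.0 kcal/mol for the gap by which the ethyl member would lie below the other, both barriers taken in electronic energy above the separated molecules at ωB97M-V/def2-TZVP//B3LYP-D3(BJ)/def2-SVP in the gas phase, came out 0.7 kcal/mol too large, which counts as a hit. Across the one change at C7, the barrier in electronic energy above the separated molecules at ωB97M-V/def2-TZVP//B3LYP-D3(BJ)/def2-SVP in the gas phase of the chloro member lies 1.3 kcal/mol above that of the ethyl member.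

Now open up each transition state, where the reacting atoms form a ring of six atoms, endo in both members. The bond orders are of Wiberg's kind, in the IAO basis and the charges are IAO charges, at B3LYP-D3(BJ)/def2-SVP. Which bond do you ask about at once, and how far has it come? It is the one on the carbon that carries the group. C7-N5 has covered 75% of the way to its product bond order at the transition state of the ethyl member, and C7-N5 has covered 80% of the way to its product bond order at the transition state of the chloro member. Then the second new bond: how does it stand in each member? At the transition state of the ethyl member, C3-O6 is less advanced than C7-N5, and at the transition state of the chloro member, C3-O6 is less advanced than C7-N5. What of N5, the atom that joins C7? The charge on N5 at the transition state of the chloro member, 0.03 e, is more positive than that at the transition state of the ethyl member, 0.00 e. Among the remaining quantities, the two members are about the same in the share of its change in bond order that C3-O6 has made, the charge on C7, the charge on C3 and the charge on O6, all at the transition state. Where on the path does each saddle point stand? The transition state is central in both members. And where does the step end? The reaction energy in electronic energy between the separate, relaxed molecules of the two sides at ωB97M-V/def2-TZVP//B3LYP-D3(BJ)/def2-SVP in the gas phase for the ethyl member, -6.7 kcal/mol, and that for the chloro member, -7.6 kcal/mol, are about the same. Last, look at the barriers once more: the barrier in electronic energy above the separated molecules at B3LYP-D3(BJ)/def2-SVP in the gas phase for the ethyl member, 11.7 kcal/mol, and that for the chloro member, 12.4 kcal/mol, are about the same.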